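`N[NH:2][C:8](=[O:3])[CH:6]1N=[CH:4]1`

Which bonds have to be made and broken among the labelled atoms N2, C4, C6 and C8 in `N[NH:2][C:8](=[O:3])[CH:6]1N=[CH:4]1>>N[NH:2]/[CH:4]=N/[CH:6]=[C:8]=[O:3]`? What changes in this step is this: a carbon-nitrogen bond forms, a carbon-carbon bond breaks, a carbon-nitrogen bond breaks and a carbon-carbon single bond becomes a double bond; the class of this step holds steps that start from one molecule, taken from two public data sets and computed anew, that share one pattern of such changes with it. Membership goes by the changing bonds and by which of them share an atom, not by what else the molecule bears; the largest member has 10 non-hydrogen atoms.

Which labels go with these changes? C4-N2 is the bond that forms, C4-C6 and N2-C8 are the two that break, and C8-C6 rises to a double bond.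

What does the reactant look like around these atoms? It is a single molecule, a hydrazide. The carbonyl carbon C8 bears the double-bonded O3, the nitrogen N2 and the ring carbon C6. N2 bears one hydrogen and a terminal amino group. C4 and C6 belong to a three-membered ring closed by an unlabelled nitrogen, which has a double bond to C4 and a single bond to C6. C4 and C6 each bear one hydrogen.

How are the two ends of the new bond linked? N2 and C4 are unbonded in the reactant and are joined through C8 and C6. At the saddle point, four of the five labelled atoms form a ring, and the other labelled atom lies outside it.

What is new in the product? It is an open chain. C4 now bears N2, its hydrogen and the double bond to the unlabelled nitrogen, and that nitrogen links it to C6. C8 bears C6 and O3 alone, as the centre of a ketene end.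

In this class one molecule passes through the saddle point; its barriers here are measured from the minimum at the reactant end of the path, at B3LYP-D3(BJ)/def2-SVP, on that level's own geometries and harmonic frequencies, the gas ideal at 1 atm, 298.15 K. The Gibbs free energy of activation is the electronic barrier plus the changes in zero-point energy and thermal enthalpy, plus the entropy term, which is minus the temperature times the change in entropy. For this step the calculation gives 50.6 kcal/mol in electronic energy and 49.2 kcal/mol in free energy: its correction is -1.4 kcal/mol. In the 387 steps counted for this class the median correction is -1.9 kcal/mol, four in five from -3.4 kcal/mol to -0.8 kcal/mol; this step's correction lies inside that range. To estimate a further step of this class, take 1.9 kcal/mol off its electronic barrier and expect to be within 1.5 kcal/mol, as for at least four in five counted steps. Here: 50.6 kcal/mol less 1.9 kcal/mol leaves 48.7 kcal/mol, against 49.2 kcal/mol computed: 0.5 kcal/mol apart, inside the margin.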